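`CC(C)(C)C1(C)C[C:1](=[O+:2][O-:6])C1`

I start at the carbon that carries the oxygens, C1. It has a methylene group on each side. The reactant holds a four-membered carbon ring. Across that ring stands a carbon with a tert-butyl group and a methyl group. C1 is double-bonded to O2, which has a positive formal charge, and O2 holds O6, which has a negative formal charge. I write the step down: `CC(C)(C)C1(C)C[C:1](=[O+:2][O-:6])C1>>CC(C)(C)C1(C)C[C:1]2(C1)[O:2][O:6]2`. C1-O6 forms. C1-O2 drops to a single bond. The product holds a three-membered ring of one carbon and two oxygens. That ring and the four-membered ring share one carbon. The step drawn here, read from left to right, is a closure of a carbonyl oxide to a dioxirane.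

What is open? How high is the saddle point between these two structures? How does the number move when I change the kind of energy? From where do I count it? Where does the step end?

I need a convention before any number: energies are given in electronic energy at ωB97M-V/def2-TZVP//B3LYP-D3(BJ)/def2-SVP in the gas phase and a barrier is counted from the reactant at its lowest located minimum, unless something else is named. The step has a barrier of 17.1 kcal/mol at ωB97M-V/def2-TZVP//B3LYP-D3(BJ)/def2-SVP in the gas phase, in electronic energy, above the reactant at its lowest located minimum.

Now I go through the kinds of energy, one at a time. I include zero-point energy, and the step has a barrier of 16.3 kcal/mol at ωB97M-V/def2-TZVP//B3LYP-D3(BJ)/def2-SVP in the gas phase, in electronic energy with zero-point energy, above the reactant at its lowest located minimum. Going from electronic energy to electronic energy with zero-point energy at B3LYP-D3(BJ)/def2-SVP in the gas phase moves the barrier, counted from the reactant at its lowest located minimum, by 0.8 kcal/mol: the two values count as about the same.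

Enthalpy is next, and I find a barrier of 16.0 kcal/mol at ωB97M-V/def2-TZVP//B3LYP-D3(BJ)/def2-SVP in the gas phase, in enthalpy, above the reactant at its lowest located minimum. Going from electronic energy to enthalpy at B3LYP-D3(BJ)/def2-SVP in the gas phase lowers the barrier, counted from the reactant at its lowest located minimum, by 1.1 kcal/mol.

Next comes the quantity that enters the rate constant of a step: the reversible work of carrying the molecules from the starting structure to the saddle point at constant temperature and pressure. With harmonic modes the step has a barrier of 17.0 kcal/mol at ωB97M-V/def2-TZVP//B3LYP-D3(BJ)/def2-SVP in the gas phase, in free energy (harmonic, 1 atm), above the reactant at its lowest located minimum. Going from electronic energy to free energy (harmonic, 1 atm) at B3LYP-D3(BJ)/def2-SVP in the gas phase moves the barrier, counted from the reactant at its lowest located minimum, by 0.1 kcal/mol: the two values count as about the same.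

I change the treatment of the low modes, and I find a barrier of 16.8 kcal/mol at ωB97M-V/def2-TZVP//B3LYP-D3(BJ)/def2-SVP in the gas phase, in free energy (low modes after Grimme, 1 atm), above the reactant at its lowest located minimum. The standard state is the last thing I change. That gives a barrier of 16.8 kcal/mol at ωB97M-V/def2-TZVP//B3LYP-D3(BJ)/def2-SVP in the gas phase, in free energy (low modes after Grimme, 1 M), above the reactant at its lowest located minimum.

Now the starting point of the count. One molecule goes in, so there are no partners to separate and no complex to consider. The path has its own end point as well, and counted from there the step has a barrier of 17.1 kcal/mol at ωB97M-V/def2-TZVP//B3LYP-D3(BJ)/def2-SVP in the gas phase, in electronic energy, above the minimum at the reactant end of the path.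

Where does the step lead? The step has a reaction energy of -24.9 kcal/mol at ωB97M-V/def2-TZVP//B3LYP-D3(BJ)/def2-SVP in the gas phase, in electronic energy, between the minima at the two ends of the path. It also shows a reaction energy of -21.1 kcal/mol at B3LYP-D3(BJ)/def2-SVP in the gas phase, in electronic energy, between the minima at the two ends of the path.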